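At the reactant end of the path stand the two molecules on the left of `FC(F)[C:5]#[N+:8][S-:1].C/[N:2]=[CH:9]/CCC#N>>C[N:2]1[S:1][N:8]=[C:5](C(F)F)[C@H:9]1CCC#N`. The step drawn here, read from left to right, is a 1,3-dipolar cycloaddition of a nitrile sulfide to an imine. This way round is one of two ways in which these two partners could add; calculation alone does not settle which way such partners take in an experiment.

Read the left side atom by atom. In the nitrile sulfide, C5 carries the difluoromethyl group and is joined by a triple bond to N8, which has the formal positive charge; N8 is bonded to S1, which has the formal negative charge. In the imine, N2 carries a methyl group and is joined by a double bond to C9, and C9 carries one hydrogen and a chain of two methylene groups that ends in the cyano group. C5 and C9 are unbonded here, and so are S1 and N2.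

The right side tells which bonds must appear. Two bonds form, C5-C9 and S1-N2. C9-N2 drops to a single bond, and C5-N8 is drawn double on the right, where it was triple on the left. The formal charges on N8 and S1 are gone from the drawing. The product is a five-membered ring of one sulfur, two nitrogens and two carbons. The methyl group, the difluoromethyl group and the chain with its cyano group are drawn alike on both sides.

From here on the calculation speaks. The level is B3LYP-D3(BJ)/def2-SVP in the gas phase, the energies are given in electronic energy and a barrier is counted from the complex of the two partners, unless something else is named. The bond orders are of Wiberg's kind, in the IAO basis.

How far apart do C5 and C9 stand, and S1 and N2, at the opening of the stretch in which the bonds change, and at what energy? In the calculation, the point at 3% of the stretch of the path in which the bonds change has an electronic energy at B3LYP-D3(BJ)/def2-SVP in the gas phase of 9.3 kcal/mol above the complex of the two partners, with 2.61 Å for C5-C9 (bond order 0.05), 2.88 Å for S1-N2 (0.05).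

Where does the transition state lie? 41% of the stretch of the path in which the bonds change lies before the transition state.

How high does it stand? The climb to it comes out as a 16.6 kcal/mol barrier above the complex of the two partners, in electronic energy at B3LYP-D3(BJ)/def2-SVP in the gas phase. Beside it stands a 19.9 kcal/mol barrier above the complex of the two partners, in electronic energy at ωB97M-V/def2-TZVP//B3LYP-D3(BJ)/def2-SVP in the gas phase.

Is this transition state early or late? Judged by how far the bond changes have come at the transition state, 34% on average (under 40% early, over 60% late), the transition state is early; the per cent of the stretch says where it lies on the way, which is another measure. Along the path the bonds change in one stage.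

How long are C5-C9 and S1-N2 at the close of the stretch, and at what energy? Here the point at 97% of the stretch of the path in which the bonds change has an electronic energy at B3LYP-D3(BJ)/def2-SVP in the gas phase of 14.5 kcal/mol below the complex of the two partners, with 1.56 Å for C5-C9 (bond order 0.94), 2.01 Å for S1-N2 (0.84).

The path goes on beyond the point at 97% of that stretch: the energy there is still 9.5 kcal/mol above the minimum at the product end of the path. The calculation gives a reaction energy that comes to -24.0 kcal/mol between the minima at the two ends of the path, in electronic energy at B3LYP-D3(BJ)/def2-SVP in the gas phase. B3LYP-D3(BJ)/def2-SVP puts this step's reaction energy too high: on the same geometries ωB97M-V/def2-TZVP gives -35.6 kcal/mol.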